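`[CoH:1]<-1(<-[C-]#[O+])(<-[C-:2]#[O+])(<-[CH:3]([C@@]2(C)C(O)=CC(S2)=O)=[CH2:6]1)<-[P:5](c1ccccc1)(c1ccccc1)c1ccccc1`

Next to Co1 sit the hydride H1 and the alkene C3-C6, and the step runs as drawn here: `[CoH:1]<-1(<-[C-]#[O+])(<-[C-:2]#[O+])(<-[CH:3]([C@@]2(C)C(O)=CC(S2)=O)=[CH2:6]1)<-[P:5](c1ccccc1)(c1ccccc1)c1ccccc1>>[Co:1](<-[P:5](c1ccccc1)(c1ccccc1)c1ccccc1)(<-[C-:2]#[O+])(<-[C-]#[O+])[CH2:6][CH2:3][C@@]1(C)C(=CC(S1)=O)O`. The ligands of Co1 at the start include triphenylphosphine and two carbon monoxide ligands. An arrow in the drawing shows a ligand atom that lends electrons to the metal, and neighbouring carbons with arrows are held side-on as one unit. At C3 hangs a thiolactone ring, attached through a ring carbon that also bears a methyl group, with a hydroxyl group further round the ring. Read that ring as the substituent on the alkene, the way we read a side chain on a lead compound. The drawing shows an insertion of an alkene into a cobalt-hydrogen bond that gives the linear alkyl. On the end side, C6 is bonded to Co1 by a single bond, C3 carries the former H1, and C3 stands between C6 and the ring. The ring keeps its methyl group, its hydroxyl group and its thioester carbonyl from start to end. C3-H1 forms while Co1-H1 and Co1-C3 turn into an agostic contact. The origin of both geometries and energies is a neural network potential named OrbMol v2; OrbMol v2 aims to copy ωB97M-V/def2-TZVPD, and a small network taught at that level on similar steps corrected both geometries and energies.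

The drawing leaves several things open for us. How does the alkene stand towards the hydride before anything moves? Where does the phosphine sit on the metal, and does it stay there? What holds H1 and C3 at the end? Which spin state are we on? How far has H1 travelled at the top of the climb? What does the climb cost, and does the step run downhill? Can the ligands on Co1 swap places in this picture? Does the hydroxyl group or the ring carbonyl get a turn at the metal?

At the start the alkene is already lined up with the bond from Co1 to H1. On Co1, P5 starts opposite H1, and at the end it still stands opposite H1. At the end H1 and C3 are held by Co1 in an agostic contact, which the drawing leaves out. All three points were treated with paired spins, as a singlet.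

Now the shape at the three points, and take the hydrogen first. Co1-H1 moves from 1.47 Å through 1.49 Å in the transition structure to 1.61 Å. At the saddle point C3-H1 is 1.62 Å, in the product form 1.24 Å. Then comes the carbon that receives it. Co1-C3 runs from 2.19 Å in the reactant form to 2.12 Å at the saddle point and to 2.14 Å in the product form. C3-C6 goes from 1.37 Å in the reactant form to 1.40 Å at the saddle and to 1.46 Å in the product form. The carbon that stays on the metal is next. Co1-C6 moves from 2.07 Å at the saddle point to 1.98 Å in the product form. The other ligands come last. Co1-P5 is 2.20 Å in the reactant form, 2.17 Å at the saddle point and 2.14 Å in the product form. Co1-C2 runs from 1.76 Å in the reactant form to 1.79 Å in the transition state and to 1.82 Å in the product form.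

Now the energies. Counting starts at the starting form, in gas-phase electronic energy. The step needs a barrier that comes to 2.3 kcal/mol. The barrier belongs to one initial conformer. The end minus the start comes to -0.6 kcal/mol, and the two count as level. In one direction, forward or back, the barrier lies near the method's error. The electronic energies include no zero-point energy, and a hydrogen moves in this step. One arrangement of the ligands was computed. No other reactive group of the molecule was examined. This is one step of the cycle, from a complex treated as already formed. The drawing fixed which carbon ends on cobalt, and the calculation did not choose it.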